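Start with what sits on the reacting atoms. The ethyl partner is `CCC=[C:2]=[O:6]`: its central carbon C2 carries O6 on one side, and on the other a carbon that bears an ethyl group and a hydrogen. The bromine partner is `O=[C:5]=[CH:8]Br`: its central carbon C5 carries an oxygen, and its end carbon C8 carries the bromine and a hydrogen. Both molecules are ketenes with the same chain of carbon, carbon and oxygen, and they differ in what hangs on the end carbon.

Each molecule gives a different part of itself to the new ring. The ethyl partner gives its carbon-oxygen double bond, C2 and O6. The bromine partner gives its carbon-carbon double bond, C5 and C8. The product `CC/C=[C:2]1\[O:6][C:5](=O)[C@H:8]1Br` holds a four-membered ring. Going round it one meets C2, O6, C5 and C8. C5 keeps its outer oxygen as a carbonyl group, C8 keeps the bromine, and C2 keeps its double bond to the carbon with the ethyl group, now outside the ring. The new bonds are C8-C2 and C5-O6. C8-C5 drops to a single bond, and C2-O6 drops to a single bond.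

The step drawn here, read from left to right, is a [2+2] cycloaddition of two ketenes to a 4-alkylidene beta-lactone (the diketene type).

From the structures one would expect C8-C2 to be the first contact, with the end carbon of one ketene joining the central carbon of the other. The forecaster reasoned that this contact would leave negative charge on O6 and would turn C5 into an electrophilic centre. It reasoned that O6 would then swing onto C5 to close the ring. The forecaster expected C8-C2 to develop ahead of C5-O6. It pictured a carbon-carbon phase and then a ring-closing phase through a single saddle, and it concluded that the path would run in two stages. The forecaster judged that the transition state would be central, with C8-C2 partly made and C5-O6 just starting. It reasoned that the bromine on C8 would lower the nucleophilicity of that carbon and would also stabilise the developing charge. The alkyl group on the other ketene should be mildly donating. The forecaster concluded that these effects would push in opposite directions on the height of the barrier.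

Now the path itself. Two distances are the ones to watch all the way along: the gap from C8 to C2 and the gap from C5 to O6. Energies come in alongside them. Barriers are counted from the complex of the two partners; unless something else is named they are given in electronic energy, in the gas phase, at B3LYP-D3(BJ)/def2-SVP. By bond order is meant the Wiberg bond order in the IAO basis, by charge the IAO charge.

Near the start there are two gaps across the future ring to look at, and at 2% of the stretch of the path in which the bonds change the electronic energy at B3LYP-D3(BJ)/def2-SVP in the gas phase is 10.4 kcal/mol above the complex of the two partners, with C8-C2 at 2.36 Å (bond order 0.10), C5-O6 at 2.71 Å (0.02).

Where on this stretch does the top of the climb lie? The transition state comes at 30% of the stretch of the path in which the bonds change. At the transition state, C8-C2 is further along than C5-O6. The blind forecast that the transition state would be central does not hold: judged by how far the bond changes have come, the transition state is early.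

How high is that top? The climb comes out as a 20.5 kcal/mol barrier in electronic energy above the complex of the two partners at B3LYP-D3(BJ)/def2-SVP in the gas phase. Beside it stands a 21.4 kcal/mol barrier in electronic energy above the complex of the two partners at ωB97M-V/def2-TZVP//B3LYP-D3(BJ)/def2-SVP in the gas phase. On the height, the blind forecast of 24.0 kcal/mol for the barrier in electronic energy above the complex of the two partners at B3LYP-D3(BJ)/def2-SVP in the gas phase came out 3.5 kcal/mol too high.

Do the two new bonds change side by side, or one after the other? C8-C2 reaches half of its change at 28% of the stretch of the path in which the bonds change, and C5-O6 reaches half of its change at 67% of that stretch. The sequence: the blind forecast that C8-C2 would change before C5-O6 along the path holds: along the path C8-C2 changes before C5-O6. The forecast that the path would run in two stages does not hold: the path runs in one stage.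

How do the two ring bonds stand once the top has been passed? Look at the same two gaps again, where at 76% of the stretch of the path in which the bonds change the electronic energy at B3LYP-D3(BJ)/def2-SVP in the gas phase is 0.7 kcal/mol above the complex of the two partners, with C8-C2 at 1.53 Å (bond order 0.92), C5-O6 at 1.73 Å (0.63).

The point at 76% of that stretch is not the path's end: its energy stands 29.8 kcal/mol above the minimum at the product end of the path. The calculation gives a reaction energy in electronic energy between the minima at the two ends of the path at B3LYP-D3(BJ)/def2-SVP in the gas phase that comes to -29.1 kcal/mol.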